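How far along its path does the saddle point of this step lie, and does this step go with the others of its class?

Let us take that from the drawing, and read off the groups at the reacting atoms: `C[CH:3]=[N+:7]=[N-:1].COC[C:9](C)=[S:5]>>COC[C@:9]1(C)[N:1]=[N:7][C@H:3](C)[S:5]1`. The left side holds two molecules. The diazo compound `C[CH:3]=[N+:7]=[N-:1]` carries one methyl group and one hydrogen atom at C3. C3 is bonded to N7, the central nitrogen with the positive formal charge, and N7 is bonded to N1, the terminal nitrogen with the negative formal charge. Neither nitrogen bears a substituent. The second molecule, `COC[C:9](C)=[S:5]`, has its thiocarbonyl group at C9 and S5. S5 is the terminal sulfur of that group. C9 bears a methyl group and a methoxymethyl group, and the ether oxygen of the latter stands one carbon away from C9. The two carbons that react therefore differ as drawn: C3 has a methyl group and a hydrogen atom, C9 a methyl group and a methoxymethyl group.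

As drawn, from left to right, this step is a 1,3-dipolar cycloaddition of a diazo compound to a thiocarbonyl group.

Now the account of the step, atom by atom. The product is `COC[C@:9]1(C)[N:1]=[N:7][C@H:3](C)[S:5]1`. Two bonds form, and both run between the two molecules: C3-S5 is a new bond from the carbon of the diazo compound to the sulfur of the thiocarbonyl group, and N1-C9 is a new bond from the terminal nitrogen to the thiocarbonyl carbon. C3-N7 drops to a single bond, and S5-C9 drops to a single bond. N7-N1 is drawn as a double bond on both sides. Walk round the product from C9 to N1, on to N7, to C3, to S5 and back to C9, and a ring closes that holds all five reacting atoms: three from the diazo compound and two from the thiocarbonyl group. The drawn product carries no formal charges. In it, C9 holds its methyl and methoxymethyl groups and has gained N1 as a neighbour, while C3 holds its methyl group and hydrogen atom and has gained S5. Both C3 and C9 are drawn as stereocentres in the product.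

Counted from the complex of the two partners, the energies are electronic, at B3LYP-D3(BJ)/def2-SVP in the gas phase; how far a bond has come is measured by the share made of its change in Wiberg bond order from end to end of the path. 6.3 kcal/mol is the barrier, -27.7 kcal/mol the reaction energy. The saddle point in numbers: C3-S5 2.51 Å (bond order 0.30) and N1-C9 2.28 Å (bond order 0.29). 29%: so far, on the mean, the two forming bonds have come at the saddle point; over 49 steps of the class, computed alike, the median is 31%, and the middle eight tenths run from 27% to 37%: this step lies inside that span. Cut in two at their median reaction energy, -23.1 kcal/mol, these steps part so: the more downhill half has its saddle points at a median of 28%, the other half at 36%: in this class the bonds have come less far at the saddle points of the more downhill steps; this step is of the more downhill half. The 154 classes computed alike, cut in three by their median reaction energies: in the most downhill third (-108.0 kcal/mol to -35.0 kcal/mol) the classes' saddle points lie at a median of 26%, in the middle third at 39%, in the third at the uphill end (-10.0 kcal/mol to +38.3 kcal/mol) at 51%; this step's class, at -23.1 kcal/mol, is of the middle third; for related steps textbooks know this direction, the more downhill the earlier the saddle point, as the Hammond postulate. A next step of this step's class has 6 points to allow for around the class's median: eight of ten or more of its steps keep within that; less far the more downhill that next step is. For steps of this kind the more reliable ωB97M-V/def2-TZVP puts the reaction energy about 8 kcal/mol lower than B3LYP-D3(BJ)/def2-SVP does, which would make it about -36 kcal/mol for this step. At ωB97M-V/def2-TZVP the median reaction energy for this step's class would be about -31 kcal/mol in place of -23.1 kcal/mol.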